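Which bonds have to be made and broken in `C[C@@H:5]1[CH2:2][C:7](c2cccnc2)=[N:9]1>>C/[CH:5]=[N:9]/[C:7](c1cccnc1)=[CH2:2]`? C2-C5 breaks. C2-C7 rises to a double bond. N9-C5 rises to a double bond. C7-N9 drops to a single bond. The ring on the left holds four atoms, C2, C5, N9 and C7, with the methyl group on C5 and the pyridine ring on C7. On the right the same four atoms form an open chain running from C5 through N9 and C7 to C2, and both groups stay on their carbons. As drawn, from left to right, this step is a four-electron ring opening of a 1-azetine.

A drawing of this kind leaves three things open. How high is the saddle point between the two minima? Does the open chain lie below the ring, and by how much? And does a number for either question stay put when the level of theory is exchanged? The saddle point and the minima on both sides were optimised at B3LYP-D3(BJ)/def2-SVP, and each further level here is a single point on those geometries. Energies are given in electronic energy at B3LYP-D3(BJ)/def2-SVP in the gas phase, unless something else is named, and a barrier is counted from the reactant at its lowest located minimum.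

The height comes first, and the calculation finds a barrier of 32.1 kcal/mol in electronic energy above the reactant at its lowest located minimum at B3LYP-D3(BJ)/def2-SVP in the gas phase. What separates the two ends of the arrow? For them there is a -4.8 kcal/mol reaction energy in electronic energy between the separate, relaxed molecules of the two sides at B3LYP-D3(BJ)/def2-SVP in the gas phase.

Neither figure means much to a sceptic until its level has been tested, and the basis set is the obvious thing to exchange. The first single point brings a barrier of 32.8 kcal/mol in electronic energy above the reactant at its lowest located minimum at B3LYP-D3(BJ)/6-31G(d)//B3LYP-D3(BJ)/def2-SVP in the gas phase. For the two ends it brings a -3.5 kcal/mol reaction energy in electronic energy between the separate, relaxed molecules of the two sides at B3LYP-D3(BJ)/6-31G(d)//B3LYP-D3(BJ)/def2-SVP in the gas phase. Set against B3LYP-D3(BJ)/def2-SVP, B3LYP-D3(BJ)/6-31G(d)//B3LYP-D3(BJ)/def2-SVP moves the barrier, counted from the reactant at its lowest located minimum, by 0.7 kcal/mol, which counts as about the same, both in electronic energy in the gas phase.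

One exchange of basis set proves little, so a second one is needed. This single point yields a barrier of 30.6 kcal/mol in electronic energy above the reactant at its lowest located minimum at B3LYP-D3(BJ)/def2-TZVP//B3LYP-D3(BJ)/def2-SVP in the gas phase. The two ends now stand at a -6.0 kcal/mol reaction energy in electronic energy between the separate, relaxed molecules of the two sides at B3LYP-D3(BJ)/def2-TZVP//B3LYP-D3(BJ)/def2-SVP in the gas phase. Set against B3LYP-D3(BJ)/def2-SVP, B3LYP-D3(BJ)/def2-TZVP//B3LYP-D3(BJ)/def2-SVP lowers the barrier, counted from the reactant at its lowest located minimum, by 1.5 kcal/mol, both in electronic energy in the gas phase.

The question now turns: with that basis set held, what does another density functional report for the same structures? The next level yields a barrier of 33.7 kcal/mol in electronic energy above the reactant at its lowest located minimum at PBE0-D3(BJ)/def2-TZVP//B3LYP-D3(BJ)/def2-SVP in the gas phase. Its figure for the two ends is a -0.2 kcal/mol reaction energy in electronic energy between the separate, relaxed molecules of the two sides at PBE0-D3(BJ)/def2-TZVP//B3LYP-D3(BJ)/def2-SVP in the gas phase. Set against B3LYP-D3(BJ)/def2-SVP, PBE0-D3(BJ)/def2-TZVP//B3LYP-D3(BJ)/def2-SVP raises the barrier, counted from the reactant at its lowest located minimum, by 1.7 kcal/mol, both in electronic energy in the gas phase.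

One more density functional remains to be asked, on the same basis set. Its answer for the saddle point is a barrier of 34.9 kcal/mol in electronic energy above the reactant at its lowest located minimum at ωB97M-V/def2-TZVP//B3LYP-D3(BJ)/def2-SVP in the gas phase. For the two ends it returns a -0.8 kcal/mol reaction energy in electronic energy between the separate, relaxed molecules of the two sides at ωB97M-V/def2-TZVP//B3LYP-D3(BJ)/def2-SVP in the gas phase. Set against B3LYP-D3(BJ)/def2-SVP, ωB97M-V/def2-TZVP//B3LYP-D3(BJ)/def2-SVP raises the barrier, counted from the reactant at its lowest located minimum, by 2.8 kcal/mol, both in electronic energy in the gas phase.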